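Start from `CC(C)/[CH:8]=[S+:7]/[O-:6].C[C:1]#[C:2]CC#N>>CC(C)[C@H:8]1[S:7][O:6][C:2](CC#N)=[C:1]1C`: the bonds to make are C8-C1 and O6-C2, and the drawing breaks no bond outright. C8-S7 drops to a single bond, and C1-C2 goes from the triple bond of the starting alkyne to a double bond in the ring. The step drawn here, read from left to right, is a 1,3-dipolar cycloaddition of a sulfine (a thiocarbonyl oxide) to an alkyne. This sulfine has two forms, and this step starts from the one with the larger group on carbon across from the oxygen; its barrier and reaction energy count from that form alone. Partner A is `CC(C)/[CH:8]=[S+:7]/[O-:6]`, which bears O6, S7 and C8, and partner B is `C[C:1]#[C:2]CC#N`, which bears C1 and C2.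

Now the groups on the reacting atoms. C8 carries an isopropyl group and one hydrogen. C1 carries a methyl group. C2 carries a methylene group that bears the cyano group. The new ring holds five atoms: C8, S7, O6, C2 and C1. In that ring the carbon with the methyl group ends up joined to C8, and the carbon with the cyano side chain ends up joined to oxygen. Three questions stay open from the drawing. What do the new bonds look like at the saddle point? Which partner hands electrons to which? How high is the climb, and where does the step end?

The optimised structure at the saddle point has C8-C1 at 2.26 Å and O6-C2 at 2.13 Å at the transition state. In the finished ring, the same two bonds stand at a C8-C1 distance of 1.52 Å at the product end of the path and an O6-C2 distance of 1.36 Å. Next, a word on terms: by bond order is meant the Wiberg bond order in the IAO basis, by charge the IAO charge, at B3LYP-D3(BJ)/def2-SVP. The bond order of C8-C1 at the transition state, 0.33, and that of O6-C2, 0.29, are about the same. Set against the finished bonds, the two forming bonds have made 30% of their change in bond order on average at the transition state. The bonds that the partners bring along stand at a C8-S7 bond order of 1.35, a C1-C2 bond order of 2.42 and an S7-O6 bond order of 1.14. Where does all this put the saddle point between the two ends? The saddle point is early, and the path runs in one stage.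

As for the electrons, the orbitals come in here: the gap from the HOMO of partner B to the LUMO of partner A at B3LYP-D3(BJ)/def2-SVP, 5.6 eV, is smaller than the gap from the HOMO of partner A to the LUMO of partner B at B3LYP-D3(BJ)/def2-SVP, 7.0 eV. In the computed structure, partner B has given up 0.03 e of charge at the transition state, and partner A has taken up 0.03 e of charge at the transition state.

That leaves the energies. Throughout, unless the sentence names something else, read every energy as electronic energy with zero-point energy at ωB97M-V/def2-TZVP on geometries from B3LYP-D3(BJ)/def2-SVP in the gas phase and every barrier as measured from the complex of the two partners. The calculation puts the climb at a 26.2 kcal/mol barrier at ωB97M-V/def2-TZVP//B3LYP-D3(BJ)/def2-SVP in the gas phase, in electronic energy with zero-point energy, above the complex of the two partners. The step ends with a reaction energy of -44.1 kcal/mol at ωB97M-V/def2-TZVP//B3LYP-D3(BJ)/def2-SVP in the gas phase, in electronic energy with zero-point energy, between the minima at the two ends of the path.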